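`CC(=O)[N-:6]/[N+:2](C)=[N:8]/C.C[CH:1]=[CH2:7]>>CC(=O)[N:6]1[N:2](C)[N:8](C)[CH2:7][C@H:1]1C`

`CC(=O)[N-:6]/[N+:2](C)=[N:8]/C.CO[CH:1]=[CH2:7]>>CO[C@@H:1]1[N:6](C(C)=O)[N:2](C)[N:8](C)[CH2:7]1`

The two reactions shown share their class: either one, taken from left to right as drawn, is a 1,3-dipolar cycloaddition of an azimine to an alkene.

One group separates the two structures: the methyl member carries a methyl group on C1, and the methoxy member carries a methoxy group, bound through its oxygen, on that same atom. On the left-hand side of each reaction stand two molecules. One is the azimine, identical in both members: a chain of the three nitrogens N6, N2 and N8, with an acetyl group and a formal negative charge on N6, a methyl group and a formal positive charge on N2, a methyl group on N8, and a double bond between N2 and N8. The other is the alkene, with C1 doubly bonded to the methylene carbon C7. On the right-hand side of each reaction stands one neutral molecule, built on a saturated ring of five atoms: N6, N2, N8, C7 and C1. It has two bonds that the left-hand side lacks, N8-C7 and N6-C1. N8-N2 drops to a single bond. C7-C1 drops to a single bond. Both formal charges are gone. The changed group sits directly on C1, an atom whose bonds change, on both sides of the reaction; on the right-hand side, C1 is the ring carbon bonded to N6 and C7.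

In the solvent model no structure is relaxed again: reactants and products stand as optimised in the gas phase; only the medium changes; the reaction energies stay electronic and at B3LYP-D3(BJ)/def2-SVP; reaction energies are ranked with their signs, the more negative being the lower, and not ranked at 1.0 kcal/mol or less apart; a reaction energy is, for both members, the difference between the separate, relaxed molecules of the two sides, left-hand side subtracted from right-hand side. Taken in the gas phase, the reaction energy is -50.3 kcal/mol in the methyl member's case and -50.3 kcal/mol in the methoxy member's, one and the same value to the tenth: no lower member is named. In a conductor-like polarizable continuum model of acetonitrile the reaction energy of the methyl member is -45.3 kcal/mol and that of the methoxy member -44.0 kcal/mol: a difference of 1.3 kcal/mol, and the methyl member lies lower. Run the methoxy member's reaction forwards and the methyl member's backwards, on paper: the energy of that exchange is the methoxy member's reaction energy less the methyl member's. The shifts from the gas phase to the conductor-like model of acetonitrile are +5.0 kcal/mol (the methyl member) and +6.3 kcal/mol (the methoxy member); the difference was 0.0 kcal/mol and becomes +1.3 kcal/mol: a change of 1.3 kcal/mol. The count for this class covers 289 pairs built from 214 reactions: 1.0 kcal/mol is the median size of a difference's change, 6.1 kcal/mol that of a reaction energy's shift; in eight pairs out of ten the change is 1.7 kcal/mol or less; ranking is possible in the gas phase for 224 pairs: in the conductor-like model of acetonitrile the ranking comes out the same in 193, opposite in 1, too close to call in 30; the pairs counted for the class include this pair. Given a further pair from this class, no correction is applied: the difference in the gas phase is taken over in the conductor-like model of acetonitrile, and eight times out of ten that misses by 1.7 kcal/mol or less; the lower member stays the lower in 193 of 224 pairs that can be ranked; a difference changes by 1.0 kcal/mol in the median, a reaction energy on its own shifts by 6.1 kcal/mol: at least twice as much; the 1.7 kcal/mol reflects how the differences scatter, not how accurate the continuum model is. For this pair the rule is off by 1.3 kcal/mol, a miss within the 1.7 kcal/mol that covers eight pairs in ten; in the gas phase no lower member can be named, while in the conductor-like model of acetonitrile the methyl member lies lower.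

How often such an estimate holds was counted on some computed cases of the class; for further cases it may hold less often.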